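The part that moves in this set is a single bond between aromatic rings, and each molecule carries it between a different pair of rings. Each shows the passage of two joined aromatic rings through a common plane. Every bond stays intact along the way, and each path ends in a form drawn like its start. The neural network potential OrbMol v2 produced both energies and geometries.

The first case is `[c:1]1([c:4](-[c:7]2c(cc(OC)cc2)Cl)[nH]c[n:5]1)-[c:3]1[c:2](cc(OC)c[c:6]1Cl)[Cl:8]`, compound P, where the axis C1-C3 runs from an imidazole ring to a phenyl ring with a methoxy group opposite C3. Of the four atoms beside the axis of compound P, N5 is bare, C4 bears an aryl ring, C2 bears a chlorine and C6 bears a chlorine. The aryl ring on C4 is a phenyl ring of its own, joined at C7, and it carries a chlorine and a methoxy group.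

The second case is `[c:10]1([c:9](Cl)cc(Cl)c[c:16]1[Cl:13])-[n:11]1[n:14]c(c(C)[c:12]1-[n:15]1c(ccc1C)C)C(NC1CCCCC1)=O`, compound Q, a pyrazole whose ring nitrogen N11 holds a phenyl ring through N11-C10, with a further chlorine opposite C10. Around N11-C10 of compound Q, N14 is bare, C12 bears an aryl ring, C16 bears a chlorine and C9 bears a chlorine. The aryl ring on C12 is a pyrrole attached through its nitrogen N15, with a methyl group on each carbon beside N15, and a cyclohexyl amide stands on the carbon next to N14.

The third case is `Clc1c[c:19]([c:24](-[c:17]2[c:21](c(nn[c:18]2[Cl:20])C)-[c:23]2ccc(Cl)nc2)[n:22]c1)Cl`, compound R, a pyridazine whose C17 holds a pyridine ring through C17-C24, with a further chlorine on that pyridine ring. Around C17-C24 of compound R, C19 bears a chlorine, N22 is bare, C18 bears a chlorine and C21 bears an aryl ring. The aryl ring on C21 is a chloropyridine attached through C23, and a methyl group stands on the carbon next to C21.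

How do the barriers rank across these three molecules?

Barriers count from the starting form, as gas-phase electronic energy. The calculation yields a climb of 19.1 kcal/mol to the saddle point for compound P. A single starting conformer stands behind each barrier. The twist about C1-C3 of compound P moves from about 70° through 1° in the transition state to about 65°. At the transition state C4 of compound P faces C2 and N5 faces C6. Where C4 of compound P passes C2, the nearest approach is C7···Cl8 at 2.86 Å. The group joined through C7-C4 of compound P turns as well. Counted from the start, the final form of compound P is 1.6 kcal/mol higher.

The turn in the second case runs about a bond from a ring nitrogen, and the calculation places a saddle point 24.6 kcal/mol above the start for compound Q. The twist of one ring against the other of compound Q reads 5° at the saddle point, against about 70° in the form it leaves and about 70° in the form it reaches. At the saddle point C12 of compound Q faces C16 and N14 faces C9. On the edge where C12 of compound Q faces C16, the closest contact at the saddle point is N15···Cl13 at 2.80 Å. The group joined through C12-N15 of compound Q turns as well. End minus start of compound Q comes to 0.1 kcal/mol, and the two count as level. The potential approximates ωB97M-V/def2-TZVPD.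

Both rings on the axis of the third case contain nitrogen, and its path crosses a saddle point 31.5 kcal/mol above the start for compound R. The twist of one ring against the other of compound R is about 85° in the form it leaves, 6° at the saddle point and about 80° in the form it reaches. In the flat form of compound R C18 lines up with N22, and C21 with C19. On the edge where C18 of compound R faces N22, the closest contact at the saddle point is Cl20···N22 at 2.74 Å. A turn about C21-C23 of compound R comes with the motion. Each molecule has one computed transition state here, and others may exist. The end of compound R lies at 0.2 kcal/mol against the start, which counts as level.

From the lowest barrier to the highest the order is compound P, compound Q, compound R. Each axis has the same kinds of neighbour: a bare ring nitrogen, an aryl ring and a pair of chlorines. These molecules differ in more than the groups next to the axis.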